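For the step `CC(=O)O/[CH:6]=[CH:1]/[CH:8]=[CH2:7].c1cc(C[CH:5]=[O:9])co1>>CC(=O)O[C@@H:6]1[CH:1]=[CH:8][CH2:7][O:9][C@H:5]1Cc1ccoc1`, how high is the barrier, and what does that height depend on?

C6 carries the oxygen of an acetate ester, and C7 is the methylene end of the chain C6, C1, C8, C7. C5 is the aldehyde carbon, doubly bonded to O9, and a methylene group links it to a furan ring. C6-C5 and C7-O9 form, C5-O9 drops to a single bond, C6-C1 and C8-C7 drop to single bonds, and C1-C8 rises to a double bond. A six-membered ring closes.

As drawn, from left to right, this step is a hetero-Diels-Alder reaction of a diene with a heterodienophile.

The forecaster reasoned that the aldehyde was an ordinary aliphatic one and was not strongly activated. It reasoned that no acid or metal was there to polarize the carbonyl. The forecaster expected a barrier above that of an all-carbon reaction with a good acceptor. The forecaster reasoned that turning two pi bonds into two sigma bonds in a six-membered ring would release energy. It thought that the strong carbonyl pi bond and the lost conjugation of the ester oxygen would take part of that back. It expected a downhill reaction.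

The level is ωB97M-V/def2-TZVP//B3LYP-D3(BJ)/def2-SVP in the gas phase, the energies are given in electronic energy and a barrier is counted from the separated molecules, unless something else is named.

The exo transition state, a ring of six reacting atoms, has a 23.9 kcal/mol barrier above the separated molecules, in electronic energy at ωB97M-V/def2-TZVP//B3LYP-D3(BJ)/def2-SVP in the gas phase. The blind forecast of 28.0 kcal/mol for the barrier in electronic energy above the separated molecules at ωB97M-V/def2-TZVP//B3LYP-D3(BJ)/def2-SVP in the gas phase turned out 4.1 kcal/mol too high.

Zero-point vibration comes next, with a 26.4 kcal/mol barrier above the separated molecules, in electronic energy with zero-point energy at ωB97M-V/def2-TZVP//B3LYP-D3(BJ)/def2-SVP in the gas phase. The enthalpy of activation is the heat taken up in reaching the transition state from the starting point at constant pressure. For this step the calculation reaches a 25.2 kcal/mol barrier above the separated molecules, in enthalpy at ωB97M-V/def2-TZVP//B3LYP-D3(BJ)/def2-SVP in the gas phase. Harmonic free energy brings a 41.2 kcal/mol barrier above the separated molecules, in free energy (harmonic, 1 atm) at ωB97M-V/def2-TZVP//B3LYP-D3(BJ)/def2-SVP in the gas phase. The Grimme treatment of low modes yields a 41.6 kcal/mol barrier above the separated molecules, in free energy (low modes after Grimme, 1 atm) at ωB97M-V/def2-TZVP//B3LYP-D3(BJ)/def2-SVP in the gas phase. A change of standard state leads to a 39.7 kcal/mol barrier above the separated molecules, in free energy (low modes after Grimme, 1 M) at ωB97M-V/def2-TZVP//B3LYP-D3(BJ)/def2-SVP in the gas phase. Its harmonic counterpart is a 39.3 kcal/mol barrier above the separated molecules, in free energy (harmonic, 1 M) at ωB97M-V/def2-TZVP//B3LYP-D3(BJ)/def2-SVP in the gas phase.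

The count so far started from the separated molecules. The second starting point is the minimum that the two partners form on approach, and there the step shows a 27.3 kcal/mol barrier above the complex of the two partners, in electronic energy at ωB97M-V/def2-TZVP//B3LYP-D3(BJ)/def2-SVP in the gas phase. In free energy with the Grimme treatment, that minimum gives a 32.2 kcal/mol barrier above the complex of the two partners, in free energy (low modes after Grimme, 1 atm) at ωB97M-V/def2-TZVP//B3LYP-D3(BJ)/def2-SVP in the gas phase. Counted from the complex of the two partners the barrier in electronic energy at B3LYP-D3(BJ)/def2-SVP in the gas phase is 5.9 kcal/mol higher than counted from the separated molecules. One caution: in a basis of this size each partner borrows the other's basis functions once the two are close, which lowers the complex and the transition state by a few kcal/mol against the separated molecules (basis-set superposition).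

The path ends with a reaction energy that comes to -20.7 kcal/mol between the minima at the two ends of the path, in electronic energy at ωB97M-V/def2-TZVP//B3LYP-D3(BJ)/def2-SVP in the gas phase. The same path shows a reaction energy that comes to -17.5 kcal/mol between the minima at the two ends of the path, in electronic energy at B3LYP-D3(BJ)/def2-SVP in the gas phase. The full reaction shows a reaction energy that comes to -28.7 kcal/mol between the separate, relaxed molecules of the two sides, in electronic energy at ωB97M-V/def2-TZVP//B3LYP-D3(BJ)/def2-SVP in the gas phase. The blind forecast of -19.0 kcal/mol for the reaction energy in electronic energy between the separate, relaxed molecules of the two sides at ωB97M-V/def2-TZVP//B3LYP-D3(BJ)/def2-SVP in the gas phase turned out 9.7 kcal/mol too high.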